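`C[C@@H:6]1[S:8][CH:9]=[C:5]1c1ccccn1`

The S8-C6 bond has to break in `C[C@@H:6]1[S:8][CH:9]=[C:5]1c1ccccn1>>C/[CH:6]=[C:5](\c1ccccn1)[CH:9]=[S:8]`, and no new bond between separate atoms has to form. In the drawn structures, S8-C9 rises to a double bond, C5-C6 rises to a double bond, and C9-C5 drops to a single bond. The step drawn here, read from left to right, is a four-electron ring opening of a 2H-thiete. The reactant `C[C@@H:6]1[S:8][CH:9]=[C:5]1c1ccccn1` holds a four-membered ring with one sulfur atom. The methyl group stands on C6, the ring carbon that gives up sulfur, and the pyridine ring stands on the neighbouring C5. Three questions are open: how far has S8-C6 stretched at the transition state, how much of that bond is left there, and which way does charge move as the ring opens?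

The path starts from an S8-C6 distance of 1.90 Å at the reactant end of the path and arrives at an S8-C6 distance of 2.51 Å at the transition state. Charges are IAO charges and bond orders are Wiberg bond orders in the IAO basis, at B3LYP-D3(BJ)/def2-SVP. The transition state carries an S8-C6 bond order of 0.53 at the transition state, and S8-C6 has made 52% of its change in bond order. The remaining ring bonds show an S8-C9 bond order of 1.43, a C5-C6 bond order of 1.25 and a C9-C5 bond order of 1.47. For the charges, the reactant has a charge of 0.11 e on S8 at the reactant end of the path and a charge of -0.12 e on C6. The transition state has a charge of -0.07 e on S8 at the transition state and a charge of 0.03 e on C6.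

Where between reactant and product does this structure lie, and do the bonds change in a single sweep? The transition state is central, and along the path the bonds change in one stage.

How high is the climb to this point? The setting, unless another is named: electronic energy, ωB97M-V/def2-TZVP//B3LYP-D3(BJ)/def2-SVP, the gas phase, with a barrier measured from the minimum at the reactant end of the path. The calculation gives a barrier of 27.7 kcal/mol at ωB97M-V/def2-TZVP//B3LYP-D3(BJ)/def2-SVP in the gas phase, in electronic energy, above the minimum at the reactant end of the path. Where does the step end? The ring-opened product `C/C=C(/C=S)c1ccccn1` comes with a 3.4 kcal/mol reaction energy at ωB97M-V/def2-TZVP//B3LYP-D3(BJ)/def2-SVP in the gas phase, in electronic energy, between the minima at the two ends of the path.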